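A: The problem: `[H]/[N:4]=[C:6](\N)[O:5][CH:7]=C>>C=[CH:7][NH:4][C:6](N)=[O:5]`. How high is the barrier above the reactant, and which of the two bonds at C7, the breaking one or the forming one, is further along at the transition state? The convention of the answer stands next.

The RGD1 data set gives the saddle point and the energies: electronic energies at B3LYP-D3/TZVP in the gas phase, each side as the set optimised it. Ours, on the set's geometries, are the bond orders (Wiberg, IAO basis) and the IAO charges, at B3LYP-D3(BJ)/def2-SVP. The set assigned the saddle point to this reaction with a trained classifier, and it reports no path followed from it at a DFT level. In the set the step runs the other way round, from the side told here as the product; the barrier at the set's level is counted from the set's own energies of the saddle point and of the side told here as the reactant.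

B: Read the structures for me.

A: In the reactant the vinyl carbon C7 is bonded to O5, and O5 to C6. C6 is drawn with a double bond to N4, which bears one hydrogen, and it carries an amino group. In the product C7 is bonded to N4. C7-O5 breaks and C7-N4 forms. C6-N4 drops to a single bond, and C6-O5 rises to a double bond.

B: So the vinyl group changes its neighbour, with C6 holding both. What ring do the reacting atoms make at the saddle point?

A: A ring of four atoms: C7, O5, C6 and N4.

B: How does C7 sit between its two partners there?

A: The optimised saddle point has C7-O5 at 1.77 Å and C7-N4 at 1.86 Å at the transition state. The bond orders show C7-O5 with a bond order of 0.53 and C7-N4 with a bond order of 0.51.

B: And how far has each come?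

A: On the shares: C7-O5 has made 48% of its change in bond order, and C7-N4 has made 46% of its change in bond order. C7-O5 and C7-N4 are about equally far along at the transition state.

B: Where does that place the transition state?

A: By the computed shares, this is a central transition state.

B: How high is it, then?

A: The calculation finds a barrier of 45.5 kcal/mol above the reactant.

B: What of the two sides against each other?

A: The step comes with a reaction energy of -24.2 kcal/mol.

B: And the way back?

A: That direction meets a 69.6 kcal/mol reverse barrier above the product.

In short: a barrier of 45.5 kcal/mol above the reactant at B3LYP-D3/TZVP; C7-O5 and C7-N4 equally far along at the transition state.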